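Which bonds have to be made and broken in `[CH:4]#[N+:9][NH-:3].CC(C)O[CH:1]=[CH2:6]>>CC(C)O[C@H:1]1[CH:4]=[N:9][NH:3][CH2:6]1`, and what sits at the reacting atoms?

As drawn, from left to right, this step is a 1,3-dipolar cycloaddition of a nitrile imine to an alkene.

C4-C1 and N3-C6 have to be made: these two bonds form, and no link between two atoms breaks as drawn. What is gone is multiple bonding: C1-C6 drops to a single bond, and C4-N9, triple on the left, is double on the right. On the left, `[CH:4]#[N+:9][NH-:3]` is the nitrile imine, with a formal positive charge on N9 and a formal negative charge on N3; C4 and N3 each carry one hydrogen. Its partner `[CH2:6]=[CH:1]OC(C)C` is an isopropyl vinyl ether: C1 carries the ether oxygen and one hydrogen, and C6 is a methylene end. On the right, `CC(C)O[C@H:1]1[CH:4]=[N:9][NH:3][CH2:6]1` is a five-membered ring of C1, C4, N9, N3 and C6 with no formal charges. The isopropoxy group stands on C1, which is drawn as a stereocentre.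

Each reaction energy is taken between the separate, relaxed molecules of the two sides; only the level of the energy changes: the geometries are those of B3LYP-D3(BJ)/def2-SVP; the comparison is of electronic energies in the gas phase. At B3LYP-D3(BJ)/def2-SVP this step's reaction energy is -56.7 kcal/mol; at ωB97M-V/def2-TZVP it is -62.3 kcal/mol; that is a shift of -5.6 kcal/mol. Among the 323 steps counted for this class, the same change of level shifts the reaction energy by -5.1 kcal/mol in the median, by -6.4 kcal/mol to -2.9 kcal/mol in eight of ten; among those counted, this step lies inside that span. On a further step of the class, take 5.1 kcal/mol off the value at B3LYP-D3(BJ)/def2-SVP, and the result estimates its reaction energy at ωB97M-V/def2-TZVP, usually to within 2.2 kcal/mol, that span's farthest reach from its median; the margin is on the shift between the two levels alone, not on how accurate either level is. Worked on this step, -56.7 kcal/mol less 5.1 kcal/mol makes -61.8 kcal/mol; at ωB97M-V/def2-TZVP the calculation gives -62.3 kcal/mol; 0.5 kcal/mol apart, inside the margin.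

How often such an estimate holds was counted on some computed cases of the class; for further cases it may hold less often.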